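In `[c:6]1(c(C(N2CCN(CC2)c2ccccc2)=O)nc2n1cc(cc2C(F)(F)F)-c1ccoc1)[Cl:2].C1[NH:3]CCC1>>C1C[NH+:3](CC1)[c:6]1n2c(nc1C(N1CCN(CC1)c1ccccc1)=O)c(C(F)(F)F)cc(-c1ccoc1)c2.[Cl-:2]` two bonds have to change: C6-N3 forms and C6-Cl2 breaks. The change drawn is an attack of a neutral amine on a heteroaryl carbon that carries chlorine.

The substrate is built on a five-membered ring fused to a six-membered ring. The carbonyl group stands on a ring carbon next to C6, and the other neighbours of C6 are a ring nitrogen and Cl2. The pyrrolidine brings N3, which bears one hydrogen. In the product N3 has four bonds, one of them to hydrogen, and a positive formal charge, while Cl2 is a chloride ion.

How high is the barrier of this step? Does one saddle point carry one number or several, and what separates them?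

An energy is needed now, and gas-phase electronic energy is meant, counted from the separated molecules, except where stated. Both energies and geometries were taken from OrbMol v2, which is a neural network potential. On this footing the step has a barrier that comes to 17.1 kcal/mol in electronic energy above the separated molecules. The barrier comes from one starting conformer.

What happens to that number when the kind of energy changes? Free energy (Grimme's treatment of low modes, at 298 K and 1 atm) in place of electronic energy lifts the barrier from the separated molecules by 14.5 kcal/mol. In the treatment of low modes after Grimme, the entropy of each vibration lies between that of a harmonic oscillator and that of a free rotor, the softer the vibration the closer to the rotor, while zero-point energy and enthalpy stay harmonic. The same saddle point then has a barrier that comes to 31.6 kcal/mol in free energy above the separated molecules.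

What changes with the zero of the count? The two partners can also be taken in contact, as one minimum, with neither of the two bonds changed. Here the step has a barrier that comes to 26.9 kcal/mol in electronic energy above the complex of both partners. The electronic barrier is 9.8 kcal/mol higher from the complex of the two partners than from the separate molecules. The free energy has its own figure for this zero, and this step shows a barrier that comes to 28.6 kcal/mol in free energy above the complex of the two partners.

And where does the step lead? It has a reaction energy that comes to -7.2 kcal/mol in electronic energy between the minima at either end, the products lying together as an ion pair (counted from the reactants' complex, not from the separate molecules). The potential stands in for ωB97M-V/def2-TZVPD. To match DFT on steps of this kind, the energy of the saddle point was lowered by three tenths of a kcal/mol. The drawing leaves out a hydrogen bond from a hydrogen on nitrogen of the pyrrolidine to a carbonyl oxygen of the substrate, present at the saddle point and at the end.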